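The question is what each molecule in the step `C[C:6](F)=[CH2:7].Clc1ccc([C:9](=[O:5])[O:4][OH:3])cc1>>C[C@:6]1(F)[CH2:7][O:3]1.Clc1ccc([C:9]([OH:5])=[O:4])cc1` is, and which bonds between which named atoms are new or gone. On the left stands `[CH2:7]=[C:6](C)F`, an alkene whose C6 carries a fluorine and a methyl group and whose C7 is a methylene end, beside `[O:5]=[C:9]([O:4][OH:3])c1ccc(Cl)cc1`, a benzene ring with a chlorine para to a peroxy acid group, in which C9 bears the carbonyl oxygen O5 and the oxygen O4, and O4 is joined to O3, which carries H3.

As drawn, from left to right, this step is an epoxidation of an alkene by a peracid (the Prilezhaev reaction).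

On the right stand two molecules. `C[C@:6]1(F)[CH2:7][O:3]1` is an epoxide with a three-membered ring. The ring atoms are C6, C7 and O3. C6 carries four different partners, namely fluorine, the methyl group, C7 and O3, and is drawn in one configuration. `O=C(O)c1ccc(Cl)cc1` is a benzoic acid with the chlorine para to its acid group.

O3 leaves O4 and passes to the two alkene carbons: O3-O4 breaks, and C7-O3 and C6-O3 form. H3 leaves O3 and passes to O5: O3-H3 breaks and H3-O5 forms. C7-C6 drops to a single bond. In the acid group, C9-O5 drops to a single bond and O4-C9 rises to a double bond.

Reaction energies are differences between the separate, relaxed molecules of the two sides; all energies are electronic energies in the gas phase; the geometries come from B3LYP-D3(BJ)/def2-SVP and stay the same at both levels. The reaction energy of this step is -57.1 kcal/mol at M06-2X/def2-TZVP, -54.1 kcal/mol at ωB97M-V/def2-TZVP: the reaction energy shifts by +3.0 kcal/mol. Within the class, over 503 counted steps, the median shift is +3.1 kcal/mol, with eight of ten between +2.5 kcal/mol and +3.8 kcal/mol; this step, one of those counted, lies inside that span. Given a further step of the class, the estimate of the reaction energy at ωB97M-V/def2-TZVP is the value at M06-2X/def2-TZVP plus 3.1 kcal/mol, with a margin of 0.7 kcal/mol, that span's farthest reach from its median; the margin tells how well the one level can stand in for the other in this class, not how accurate either is. Applied to this step, the rule turns -57.1 kcal/mol into -54.0 kcal/mol (plus 3.1 kcal/mol), where ωB97M-V/def2-TZVP gives -54.1 kcal/mol; 0.1 kcal/mol apart, inside the margin.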